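The bonds to be made and broken stand in the labelled reaction `[CH3:4][OH:9].C[C:2](c1cc(F)cc(F)c1)=[O:6]>>[CH2:4]=[O:9].C[C@H:2](c1cc(F)cc(F)c1)[OH:6]`. H4-C2 and H9-O6 form, while H4-C4 and O9-H9 break. H4 passes from the carbon C4 of `[CH3:4][OH:9]` to the carbonyl carbon C2 of `C[C:2](=[O:6])c1cc(F)cc(F)c1`, and H9 passes from the oxygen O9 to the carbonyl oxygen O6. C4-O9 rises to a double bond and C2-O6 drops to a single bond, which turns `[CH3:4][OH:9]` into `[CH2:4]=[O:9]` and `C[C:2](=[O:6])c1cc(F)cc(F)c1` into `C[C@@H:2]([OH:6])c1cc(F)cc(F)c1`. C2 carries a methyl group and a benzene ring with two fluorine atoms; as drawn in the product, it also holds H4 and the hydroxyl oxygen O6. The step drawn here, read from left to right, is an uncatalysed transfer of two hydrogens from an alcohol to a carbonyl group.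

The saddle point of this step and the minima on both sides were optimised at B3LYP-D3(BJ)/def2-SVP; every other level in this paragraph is a single point on those structures. Two questions are open. How high does the saddle point lie above the separated molecules, and how far does that number differ from level to level? What reaction energy does each level give for the two sides?

The setting, unless another is named: electronic energy, B3LYP-D3(BJ)/def2-SVP, the gas phase, with a barrier measured from the separated molecules. The reference for each comparison is a barrier that comes to 25.0 kcal/mol in electronic energy above the separated molecules at B3LYP-D3(BJ)/def2-SVP in the gas phase. Beside it stands a reaction energy that comes to 9.7 kcal/mol in electronic energy between the separate, relaxed molecules of the two sides at B3LYP-D3(BJ)/def2-SVP in the gas phase.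

The next level retains the functional and its dispersion term and exchanges the basis set. There the calculation places a barrier that comes to 28.9 kcal/mol in electronic energy above the separated molecules at B3LYP-D3(BJ)/6-31G(d)//B3LYP-D3(BJ)/def2-SVP in the gas phase. The two sides are separated by a reaction energy that comes to 10.7 kcal/mol in electronic energy between the separate, relaxed molecules of the two sides at B3LYP-D3(BJ)/6-31G(d)//B3LYP-D3(BJ)/def2-SVP in the gas phase. Going from B3LYP-D3(BJ)/def2-SVP to B3LYP-D3(BJ)/6-31G(d)//B3LYP-D3(BJ)/def2-SVP, in electronic energy in the gas phase, raises the barrier, counted from the separated molecules, by 3.9 kcal/mol.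

With that basis set held, the dispersion term is then removed. This step now has a barrier that comes to 33.7 kcal/mol in electronic energy above the separated molecules at B3LYP/6-31G(d)//B3LYP-D3(BJ)/def2-SVP in the gas phase. The two sides stand apart by a reaction energy that comes to 11.5 kcal/mol in electronic energy between the separate, relaxed molecules of the two sides at B3LYP/6-31G(d)//B3LYP-D3(BJ)/def2-SVP in the gas phase. Going from B3LYP-D3(BJ)/def2-SVP to B3LYP/6-31G(d)//B3LYP-D3(BJ)/def2-SVP, in electronic energy in the gas phase, raises the barrier, counted from the separated molecules, by 8.7 kcal/mol.

Two other functionals, each with a basis set of its own, complete the series. The saddle point is assigned a barrier that comes to 32.7 kcal/mol in electronic energy above the separated molecules at M06-2X/6-311+G(d,p)//B3LYP-D3(BJ)/def2-SVP in the gas phase. For the two sides, the corresponding entry is a reaction energy that comes to 8.8 kcal/mol in electronic energy between the separate, relaxed molecules of the two sides at M06-2X/6-311+G(d,p)//B3LYP-D3(BJ)/def2-SVP in the gas phase. Going from B3LYP-D3(BJ)/def2-SVP to M06-2X/6-311+G(d,p)//B3LYP-D3(BJ)/def2-SVP, in electronic energy in the gas phase, raises the barrier, counted from the separated molecules, by 7.7 kcal/mol.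

The series closes with a barrier that comes to 33.6 kcal/mol in electronic energy above the separated molecules at ωB97M-V/def2-TZVP//B3LYP-D3(BJ)/def2-SVP in the gas phase. Its partner for the two sides is a reaction energy that comes to 8.8 kcal/mol in electronic energy between the separate, relaxed molecules of the two sides at ωB97M-V/def2-TZVP//B3LYP-D3(BJ)/def2-SVP in the gas phase. Going from B3LYP-D3(BJ)/def2-SVP to ωB97M-V/def2-TZVP//B3LYP-D3(BJ)/def2-SVP, in electronic energy in the gas phase, raises the barrier, counted from the separated molecules, by 8.6 kcal/mol.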